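What the forecaster could see was a pair of drawn structures, the list of bonds that change, and the level and medium of the calculation. What it could not see was any number: no energy, no length, no bond order. The starting material is the open-chain ketone `C[C:1](=O)[CH:8](C)[C:9](C)=[CH2:6]`, in which the carbonyl carbon C1 is bonded to C8. C8 carries a methyl group and is joined to the alkene carbon C9, which bears a methyl group of its own and the terminal methylene C6. The product is `C[C:1](=O)[C:9]1(C)[CH2:6][CH:8]1C`, a three-membered ring made of C9, C6 and C8, with the acetyl group now on C9. Read off the drawings, C8-C1 breaks, C1-C9 forms and C8-C6 forms, while C9-C6 drops to a single bond. The acetyl group therefore moves from one carbon to its neighbour, and the methylene end closes the ring onto the carbon that the acetyl group has left.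

The forecaster reasoned that the carbonyl carbon would have to bridge C8 and C9 while the alkene was being pulled round toward C8. It argued that no charge separation could ease this, since the migrating group is a neutral acyl fragment on an all-carbon frame. The methyl groups and the carbonyl group were expected to help only slightly. The forecaster judged that the cost of making a cyclopropane from an open chain while breaking a carbon-carbon single bond would remain, and it expected a barrier beyond that of any ordinary thermal process. For the geometry, the forecaster pictured the acyl carbon roughly midway between its old and its new partner, so that C1-C9 should still be stretched at the saddle point. The ring-closing contact C8-C6 was expected to be clearly unformed as well, since the forecaster thought that closure must wait until the alkene was released. With both new bonds partly made and the old one partly stretched, the forecaster concluded that the transition state would be central.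

Geometry comes before energy here. At the saddle point the reacting atoms form a ring of four atoms, C1, C8, C6 and C9. For the ring-closing contact, the optimised structure has C8-C6 measuring 2.18 Å at the transition state, against C8-C6 measuring 1.49 Å at the product end of the path. The blind forecast of 2.05 Å for C8-C6 at the transition state was 0.13 Å too short, which counts as a hit. The migrating carbon is the next question. Its new bond appears as C1-C9 measuring 1.57 Å, to be set beside C1-C9 measuring 1.51 Å at the product end of the path. On this distance, the blind forecast of 2.15 Å for C1-C9 at the transition state was 0.58 Å too long. The bond that the acetyl group gives up is found as C8-C1 measuring 1.61 Å, and the same bond shows C8-C1 measuring 1.55 Å at the reactant end of the path.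

Lengths alone do not say how far each bond has come, and for that a bond-order measure is needed: the charges are IAO charges and the bond orders are of Wiberg's kind, in the IAO basis, at B3LYP-D3(BJ)/def2-SVP. By that measure C1-C9 has made 79% of its change in bond order at the transition state, whereas C8-C6 has made 41% of its change in bond order. For the bond that is given up, C8-C1 has made 18% of its change in bond order. The sequence can be stated for two pairs: along the path C8-C6 lags behind C1-C9, and along the path C1-C9 changes before C8-C1. The calculation also yields a synchronicity of 0.64 at the transition state, and the path runs in one stage. Averaged over the bonds, the three forming and breaking bonds have made 46% of their change in bond order on average at the transition state. As to where the saddle point lies, the blind forecast that the transition state would be central holds: this is a central transition state.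

There remains the height of the climb. A convention is needed for the energies: barriers are counted from the minimum at the reactant end of the path; unless something else is named they are given in electronic energy, in the gas phase, at ωB97M-V/def2-TZVP//B3LYP-D3(BJ)/def2-SVP. The two end points of the path are related by a reaction energy in electronic energy between the minima at the two ends of the path at ωB97M-V/def2-TZVP//B3LYP-D3(BJ)/def2-SVP in the gas phase that comes to 1.1 kcal/mol. For the climb itself the calculation finds a barrier of 81.0 kcal/mol in electronic energy above the minimum at the reactant end of the path at ωB97M-V/def2-TZVP//B3LYP-D3(BJ)/def2-SVP in the gas phase. The blind forecast of 62.0 kcal/mol for the barrier in electronic energy above the minimum at the reactant end of the path at ωB97M-V/def2-TZVP//B3LYP-D3(BJ)/def2-SVP in the gas phase was 19.0 kcal/mol too low.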